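The ethoxycarbonyl member: `CCOC(=O)/[C:10]([CH:7]=[CH2:5])=[CH:4]/[CH:3]=[CH:9]\[CH3:6]>>CCOC(=O)[C:10](=[CH:7]/[CH3:5])/[CH:4]=[CH:3]\[CH:9]=[CH2:6]`

The 3-chlorophenyl member: `Clc1cccc(/[C:10]([CH:7]=[CH2:5])=[CH:4]/[CH:3]=[CH:9]\[CH3:6])c1>>Clc1cccc([C:10](=[CH:7]/[CH3:5])/[CH:4]=[CH:3]\[CH:9]=[CH2:6])c1`

Each of the two reactions drawn here, read from left to right, is a [1,7]-sigmatropic hydrogen shift.

The ethoxycarbonyl member and the 3-chlorophenyl member share the same open chain of seven carbons, running C5, C7, C10, C4, C3, C9, C6, with double bonds at C5-C7, C10-C4 and C3-C9. C5 is a methylene end. C6 is a methyl group, and H6 is one of its hydrogens. In both reactions H6 passes from one end of the chain to the other: the H6-C6 bond breaks and the H6-C5 bond forms. The double bonds shift along the chain as drawn. C5-C7, C10-C4 and C3-C9 each drop to a single bond, and C6-C9, C3-C4 and C10-C7 each rise to a double bond. The one change from member to member is the group on C10: an ethoxycarbonyl group, attached through its carbonyl carbon, or a 3-chlorophenyl ring. C7 stands between C10 and C5, and C4, C3 and C9 stand between C10 and C6, so the group sits on neither reacting carbon and on no neighbour of one. Each product keeps its group on C10 and is again an open chain with three double bonds, now with a methyl group at C5 and a methylene end at C6.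

One set of geometries, from B3LYP-D3(BJ)/def2-SVP, serves both levels; the numbers compared are electronic energies in the gas phase; the two barriers have the same kind of zero: the reactant at its lowest located minimum; no lower barrier is named where the two lie within 1.0 kcal/mol.

At B3LYP-D3(BJ)/def2-SVP the calculation gives 20.7 kcal/mol for the ethoxycarbonyl member and 21.8 kcal/mol for the 3-chlorophenyl member, a gap of 1.1 kcal/mol with the ethoxycarbonyl member as the lower.

The ethoxycarbonyl member comes to a barrier of 25.8 kcal/mol at ωB97M-V/def2-TZVP, the 3-chlorophenyl member to one of 27.8 kcal/mol; between the two lies a gap of 2.0 kcal/mol, the ethoxycarbonyl member being the lower.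

With the change of level the ethoxycarbonyl member's barrier moves by +5.1 kcal/mol and the 3-chlorophenyl member's by +6.0 kcal/mol: the gap (the 3-chlorophenyl member's barrier less the ethoxycarbonyl member's) goes from +1.1 kcal/mol to +2.0 kcal/mol and so moves by 0.9 kcal/mol.

Among 164 counted pairs that 66 reactions of the class form, the median size of a barrier's move is 6.2 kcal/mol, that of a gap's move 0.5 kcal/mol; 0.8 kcal/mol or less is the move of eight gaps in ten; the order that is called at B3LYP-D3(BJ)/def2-SVP, in 102 pairs, stands at ωB97M-V/def2-TZVP in 79, is turned round in none and is too close to call in 23; this pair is one of those counted.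

Where a further pair of the class comes in, the gap at B3LYP-D3(BJ)/def2-SVP stands for the gap at ωB97M-V/def2-TZVP, give or take 0.8 kcal/mol in eight cases of ten; a single barrier is another matter: its median move, 6.2 kcal/mol, is at least twice the gap's, 0.5 kcal/mol; how true either level is lies outside these numbers.

For this pair the gap's move is 0.9 kcal/mol: beyond the 0.8 kcal/mol that covers eight cases of ten; the order of the two holds, with the ethoxycarbonyl member the lower at B3LYP-D3(BJ)/def2-SVP as at ωB97M-V/def2-TZVP.

How often such an estimate holds was counted on some computed cases of the class; for further cases it may hold less often.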